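What sits on and next to the reacting atoms in `CCC[C:8]1=[CH:4][CH2:11][C:2](C)=[CH:5][CH2:7]1>>CCC[c:8]1[cH:4][cH:11][c:2](C)[cH:5][cH:7]1.[H][H]`?

As drawn, from left to right, this step is a loss of dihydrogen from a cyclohexa-1,4-diene to an arene.

The reactant is a six-membered carbon ring with two double bonds. The reacting carbons are C7 and C11, the two ring methylene groups, and they stand para to each other. Each carries two hydrogens: H7 is one of the pair on C7, and H11 is one of the pair on C11. C7 is joined to C8, which bears the propyl group, and to C5, which bears one hydrogen. C11 is joined to C2, which bears the methyl group, and to C4, which bears one hydrogen. Each methylene carbon therefore has one carbon of each double bond as a neighbour.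

What stands on the product side? There are two molecules. One is the arene, with the propyl group on C8 and the methyl group on C2, para to each other. The other is dihydrogen, made of H11 and H7.

Which bonds are new, and which are gone? H11-H7 is the new bond. C11-H11 and C7-H7 are lost.

What becomes of the ring bonds as drawn? C4-C8 and C5-C2 are the double bonds of the diene. C11-C4, C11-C2, C8-C7 and C7-C5 are drawn single there and gain double-bond character in the arene. All six ring bonds of the arene are drawn alike.

A reaction energy is the difference between the separate, relaxed molecules of the two sides; the geometries come from B3LYP-D3(BJ)/def2-SVP and stay the same at both levels; electronic energies in the gas phase are used throughout. For this step the calculation gives a reaction energy of 0.1 kcal/mol at B3LYP-D3(BJ)/def2-SVP and of -1.8 kcal/mol at B3LYP-D3(BJ)/def2-TZVP; that is a shift of -1.9 kcal/mol; the two levels give the reaction energy opposite signs. Among the 117 steps counted for this class, shifts run from -2.1 kcal/mol to -1.6 kcal/mol in eight cases of ten, with a median of -1.9 kcal/mol; among those counted, this step lies inside that span. On a further step of the class, the reaction energy at B3LYP-D3(BJ)/def2-TZVP is estimated as the one at B3LYP-D3(BJ)/def2-SVP less 1.9 kcal/mol; the margin is 0.3 kcal/mol (how far the span above reaches from its median); that margin is on the change of level alone. On this step 0.1 kcal/mol less 1.9 kcal/mol gives -1.8 kcal/mol, which is the value computed at B3LYP-D3(BJ)/def2-TZVP to the tenth. B3LYP-D3(BJ)/def2-TZVP puts this step's reaction energy too low: on the same geometries ωB97M-V/def2-TZVP gives +2.8 kcal/mol. In electronic energy the step is therefore uphill, not downhill.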